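`[F:1][C:2][F:8].COc1ccccc1C(C)(C)[C:7]#[CH:4]>>COc1ccccc1C(C)(C)[C:7]1=[CH:4][C:2]1([F:1])[F:8]`

`[F:1][C:2][F:8].CC(C)(c1cccc([N+](=O)[O-])c1)[C:7]#[CH:4]>>CC(C)(c1cccc([N+](=O)[O-])c1)[C:7]1=[CH:4][C:2]1([F:1])[F:8]`

One class holds both reactions shown: taken from left to right as drawn, either one is an addition of a singlet carbene to an alkyne (a cyclopropene forms).

The 2-methoxyphenyl member and the 3-nitrophenyl member have the same carbene on the left-hand side: C2 bears F1 and F8 and has no other bond. Beside the carbene stands a terminal alkyne in each member, whose triple bond joins C4, the carbon that carries a hydrogen, to C7, the carbon that carries the side chain. The right-hand side of each reaction is one molecule, a cyclopropene, and C2, C4 and C7 make up its three-membered ring. Two bonds of that ring are absent from the left-hand side: C2-C4 forms, and C2-C7 forms. C4-C7 is drawn triple on the left-hand side and double on the right-hand side, so one of its three bonds is gone. The one group changed is the aryl group. In the 2-methoxyphenyl member a methoxy group stands on the benzene ring, on the carbon next to the point of attachment; in the 3-nitrophenyl member a nitro group stands on the ring, one ring carbon further round. On both sides of each reaction the benzene ring is bonded to a carbon bearing two methyl groups, and that carbon is bonded to C7. The aryl group therefore sits further off, neither on an atom whose bonds change nor next to one, with one carbon between it and C7.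

Which member has the lower, that is the more negative, reaction energy is said only for differences above 1.0 kcal/mol; one definition serves both members: right-hand side less left-hand side, taken between the separate, relaxed molecules of the two sides; the four reaction energies are computed at B3LYP-D3(BJ)/def2-SVP for the gas phase; the same structures, optimised at B3LYP-D3(BJ)/def2-SVP, are used for both kinds of energy, and the harmonic frequencies come from that level; in the free energies the temperature is 298.15 K and each molecule is an ideal gas at 1 atm; a product that is one molecule has less free motion than the two reactants had, and only the free energy counts that loss of entropy. The 2-methoxyphenyl member's reaction energy in electronic energy amounts to -60.1 kcal/mol, the 3-nitrophenyl member's to -58.6 kcal/mol; the two differ by 1.5 kcal/mol, with the 2-methoxyphenyl member the lower. In free energy the 2-methoxyphenyl member shows a reaction energy of -43.9 kcal/mol, the 3-nitrophenyl member one of -42.6 kcal/mol; the two differ by 1.3 kcal/mol, with the 2-methoxyphenyl member the lower. Run the 3-nitrophenyl member's reaction forwards and the 2-methoxyphenyl member's backwards, on paper: the energy of that exchange is the 3-nitrophenyl member's reaction energy less the 2-methoxyphenyl member's. The shifts from electronic energy to free energy are +16.2 kcal/mol (the 2-methoxyphenyl member) and +16.0 kcal/mol (the 3-nitrophenyl member): the difference goes from +1.5 kcal/mol to +1.3 kcal/mol, a change of 0.2 kcal/mol. The count for this class covers 177 pairs built from 135 reactions: by size, reaction energies shift by 15.8 kcal/mol in the median and differences change by 0.5 kcal/mol; eight in ten differences change by no more than 1.0 kcal/mol; a lower member can be named in electronic energy in 79 pairs: in free energy the same member is lower in 53, the other in none, and the call is too close in 26; this pair is part of that count. On a further pair from this class, the difference in electronic energy is kept as the estimate in free energy, with 1.0 kcal/mol either way covering eight cases out of ten; of the 79 ranked pairs the ranking survives in 53; for a single reaction energy the median shift is 15.8 kcal/mol, two times the difference's 0.5 kcal/mol or more; the counts compare one setting with the other and give no verdict on the harmonic treatment. In this pair the difference changes by 0.2 kcal/mol, within the rule's 1.0 kcal/mol; and the 2-methoxyphenyl member keeps the lower reaction energy from electronic energy to free energy.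

How often such an estimate holds was counted on some computed cases of the class; for further cases it may hold less often.

B3LYP-D3(BJ)/def2-SVP puts the electronic reaction energies too low: on the same geometries ωB97M-V/def2-TZVP gives -52.7 kcal/mol for the 2-methoxyphenyl member and -51.0 kcal/mol for the 3-nitrophenyl member.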